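`CCCN(c1ccncc1)n1cccc1[CH:7]=[O:3].[MnH:5]<-1<-2(<-[P:1](C(C)C)(CC[NH:4]1CC[P:8]2(C(C)C)C(C)C)C(C)C)(<-[C-]#[O+])<-[C-]#[O+]`

We begin with what both sides of the step share: the pyrrole ring keeps its amino group, which carries a propyl and a pyridyl group, and Mn5 keeps P1, N4 and P8. On the board we write the step: `CCCN(c1ccncc1)n1cccc1[CH:7]=[O:3].[MnH:5]<-1<-2(<-[P:1](C(C)C)(CC[NH:4]1CC[P:8]2(C(C)C)C(C)C)C(C)C)(<-[C-]#[O+])<-[C-]#[O+]>>CCCN(c1ccncc1)n1cccc1[CH2:7][O-:3].[Mn+:5]<-1<-2(<-[C-]#[O+])(<-[C-]#[O+])<-[NH:4](CC[P:1]2(C(C)C)C(C)C)CC[P:8]1(C(C)C)C(C)C`

The two drawn molecules make up one complex at the start. The neural network potential OrbMol v2 supplied both geometries and energies. An arrow in the drawing is a bond whose two electrons come from the ligand. Reading around the metal, the ligands on Mn5 at the start include two carbon monoxide ligands and an amine pincer with two diisopropylphosphino arms. Now we find the atoms that matter: C7 is the aldehyde carbon, bonded to O3 and attached to the pyrrole ring, and H4 sits on N4. In the drawing C7-H5 forms, and Mn5-H5 breaks. As drawn, the step is a hydride transfer from manganese to a carbonyl carbon, which gives an ion pair. The step ends at an ion pair, in which O3 is held by H4 on N4. The drawing omits it, but at the end H5 is still held by Mn5 as well. This is one step of the cycle, from a complex treated as formed. All three points were treated as singlets.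

The forecaster saw the structures, the type of step, the method and a remark on the start, and no number. The forecaster read the metal as strongly electron-rich, with two donating phosphine arms and an amine on it, and it judged that the carbonyl ligand opposite H5 weakened the metal-hydride bond enough for H5 to leave readily as a hydride. It reasoned that O3 could dock onto H4 while C7 approached H5, and that the growing hydrogen bond would steady the negative charge building on O3 and lower the barrier. It judged the acceptor less favourable, as the electron-rich pyrrole ring dulled C7 and some conjugation was lost on reduction, with the electron-poor pyridyl group offsetting this only slightly. The forecaster therefore expected a moderate barrier, somewhat above that of a simple aryl aldehyde. It weighed the cost of separating charge in the gas phase and of leaving a coordinatively unsaturated cation against the attraction and strong hydrogen bond within the ion pair, and it expected a mildly uphill step. Because the step ran uphill, it placed the saddle point somewhat late, with the forming bond to H5 still well stretched and the bond from Mn5 to H5 clearly lengthened.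

Now we leave the forecast and write up what the calculation gives, starting with the energies. OrbMol v2 aims to copy ωB97M-V/def2-TZVPD, and a small network trained at that level on like steps corrected its electronic energies. Zero-point energy is not part of the electronic energies, and a hydrogen moves in this step. Gas-phase electronic energy is meant, measured from the starting form. The step takes a climb of 17.6 kcal/mol to the saddle point. The barrier is counted from one conformer and arrangement of the partners, and a lower one may exist. The step ends 10.4 kcal/mol above its start, which leaves a return barrier of 7.2 kcal/mol.

Next we follow the moving hydrogen. At the transition state C7-H5 measures 1.72 Å, and at the saddle point Mn5-H5 reads 1.68 Å. Then we turn to the atoms around the aldehyde oxygen and the amine. O3···H4 is 1.82 Å in the transition structure, and N4-H4 measures 1.03 Å in the transition state. O3-C7 is 1.24 Å in the transition state. We finish the geometry by going around the metal. Mn5-N4 is 2.15 Å at the transition state. Mn5-P1 is 2.30 Å in the transition structure, and Mn5-P8 comes to 2.27 Å in the transition structure. No bond lengths are given for the start and the end, as too few were checked.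

Now we set the forecast beside these values, line by line on the board. The guess for the barrier, 12.0 kcal/mol, came out 5.6 kcal/mol too low. The forecast of 5.0 kcal/mol for the end minus the start was 5.4 kcal/mol too low. The forecast of 1.58 Å for C7-H5 in the transition structure lay 0.14 Å too short. For Mn5-H5 in the transition state the guess stood at 1.76 Å, 0.08 Å too long.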